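`Cl[c:3]1o[cH:4][cH:7][cH:6]1.O=C1C=C(Cl)C(=O)[CH:5]=[CH:8]1`

Student: How high is the barrier of this cycloaddition, and how far does the number depend on the level that is quoted with it?

Tutor: Begin with the bonds. C3-C5 forms and C4-C8 forms; these are the two new bonds between `Cl[c:3]1o[cH:4][cH:7][cH:6]1` and `O=C1C=C(Cl)C(=O)[CH:5]=[CH:8]1`. C3 is the furan carbon that carries chlorine, and C4 is the ring carbon on the opposite side of the oxygen. C5 and C8 are the two carbons of the quinone's double bond that bears only hydrogen; the chlorine of the quinone stands on its second ring double bond, which is drawn unchanged in the product. Inside the furan, C3-C6 drops to a single bond, C7-C4 drops to a single bond, and C6-C7 rises to a double bond. In the quinone, C5-C8 drops to a single bond. The product is `O=C1C=C(Cl)C(=O)[C@H:5]2[C@:3]3(Cl)O[C@@H:4]([CH:7]=[CH:6]3)[C@@H:8]12`, in which the oxygen bridges C3 and C4. At the saddle point the reacting atoms form a ring of six atoms, and its shape is endo.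

The saddle point and the minima on both sides were optimised at B3LYP-D3(BJ)/def2-SVP; each of the remaining levels is a single point on those structures. What does each of them give for the climb? What does each give for the reaction energy? And which way, and by how much, does each stand against the geometry's own level?

A convention comes before any energy: barriers are counted from the separated molecules; unless something else is named they are given in electronic energy, in the gas phase, at B3LYP-D3(BJ)/def2-SVP.

Now the barriers, taken by the names of the levels: with the saddle point and the minima on both sides kept as optimised at B3LYP-D3(BJ)/def2-SVP, the barrier in electronic energy above the separated molecules in the gas phase comes to 10.8 kcal/mol at B3LYP-D3(BJ)/def2-SVP, 10.3 kcal/mol at B3LYP-D3(BJ)/6-31G(d), 11.0 kcal/mol at M06-2X/6-311+G(d,p), 6.4 kcal/mol at PBE0-D3(BJ)/def2-SVP and 9.8 kcal/mol at PBE0-D3(BJ)/def2-TZVP.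

Next, the reaction energies. The geometry's own level yields a reaction energy of -8.5 kcal/mol in electronic energy between the separate, relaxed molecules of the two sides at B3LYP-D3(BJ)/def2-SVP in the gas phase. With the second basis set the calculation finds a reaction energy of -10.1 kcal/mol in electronic energy between the separate, relaxed molecules of the two sides at B3LYP-D3(BJ)/6-31G(d)//B3LYP-D3(BJ)/def2-SVP in the gas phase. Then comes a reaction energy of -13.3 kcal/mol in electronic energy between the separate, relaxed molecules of the two sides at M06-2X/6-311+G(d,p)//B3LYP-D3(BJ)/def2-SVP in the gas phase. The two remaining single points return a reaction energy of -17.6 kcal/mol in electronic energy between the separate, relaxed molecules of the two sides at PBE0-D3(BJ)/def2-SVP//B3LYP-D3(BJ)/def2-SVP in the gas phase and a reaction energy of -13.1 kcal/mol in electronic energy between the separate, relaxed molecules of the two sides at PBE0-D3(BJ)/def2-TZVP//B3LYP-D3(BJ)/def2-SVP in the gas phase.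

Finally the shifts of the barrier, in the same order of levels. Going from B3LYP-D3(BJ)/def2-SVP to B3LYP-D3(BJ)/6-31G(d)//B3LYP-D3(BJ)/def2-SVP, in electronic energy in the gas phase, moves the barrier, counted from the separated molecules, by 0.6 kcal/mol, which counts as about the same. Going from B3LYP-D3(BJ)/def2-SVP to M06-2X/6-311+G(d,p)//B3LYP-D3(BJ)/def2-SVP, in electronic energy in the gas phase, moves the barrier, counted from the separated molecules, by 0.2 kcal/mol, which counts as about the same. Going from B3LYP-D3(BJ)/def2-SVP to PBE0-D3(BJ)/def2-SVP//B3LYP-D3(BJ)/def2-SVP, in electronic energy in the gas phase, lowers the barrier, counted from the separated molecules, by 4.4 kcal/mol. Going from B3LYP-D3(BJ)/def2-SVP to PBE0-D3(BJ)/def2-TZVP//B3LYP-D3(BJ)/def2-SVP, in electronic energy in the gas phase, lowers the barrier, counted from the separated molecules, by 1.1 kcal/mol.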